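Before any energy, what does the drawing hold? The step is `Cl[C:4]#[N+:5][N-:3]c1ccccc1.C[C:8](C)=[CH2:1]>>C[C:8]1(C)[N:3](c2ccccc2)[N:5]=[C:4](Cl)[CH2:1]1`. On one side C4 carries a chlorine, N3 carries a phenyl ring, and N5 stands between them. On the other side C1 is a methylene end, while C8 bears two methyl groups. Which bonds have to form? C4-C1 forms and N3-C8 forms, C1-C8 drops to a single bond, C4-N5 drops from a triple to a double bond, and a five-membered ring stands in the product, with chlorine on C4, phenyl on N3 and both methyl groups on C8.

The step drawn here, read from left to right, is a 1,3-dipolar cycloaddition of a nitrile imine to an alkene.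

Two things remain open. How high is the barrier on the way to that ring? And how far does the number depend on the level that delivers it?

Here the level is B3LYP-D3(BJ)/def2-SVP in the gas phase, energies are told in electronic energy and a barrier is measured from the complex of the two partners, save where something else is named. The saddle point and the minima on both sides were optimised at B3LYP-D3(BJ)/def2-SVP, and each other level below is a single point on those geometries. What comes out at the geometry's own level? The calculation arrives at a 5.2 kcal/mol barrier in electronic energy above the complex of the two partners at B3LYP-D3(BJ)/def2-SVP in the gas phase. For the whole step it finds a -61.5 kcal/mol reaction energy in electronic energy between the minima at the two ends of the path at B3LYP-D3(BJ)/def2-SVP in the gas phase.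

What does a different level make of this step? A first single point brings a 5.7 kcal/mol barrier in electronic energy above the complex of the two partners at PBE0-D3(BJ)/def2-TZVP//B3LYP-D3(BJ)/def2-SVP in the gas phase. Across the whole step the same point brings a -66.9 kcal/mol reaction energy in electronic energy between the minima at the two ends of the path at PBE0-D3(BJ)/def2-TZVP//B3LYP-D3(BJ)/def2-SVP in the gas phase. How far apart are those two barriers? From B3LYP-D3(BJ)/def2-SVP to PBE0-D3(BJ)/def2-TZVP//B3LYP-D3(BJ)/def2-SVP the barrier, counted from the complex of the two partners, moves by 0.5 kcal/mol: the two values count as about the same; both barriers are in electronic energy in the gas phase.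

Keep that basis set and change the functional: what then? Now the calculation shows a 9.5 kcal/mol barrier in electronic energy above the complex of the two partners at M06-2X/def2-TZVP//B3LYP-D3(BJ)/def2-SVP in the gas phase. The step then carries a -65.2 kcal/mol reaction energy in electronic energy between the minima at the two ends of the path at M06-2X/def2-TZVP//B3LYP-D3(BJ)/def2-SVP in the gas phase. And the distance from the starting value? From B3LYP-D3(BJ)/def2-SVP to M06-2X/def2-TZVP//B3LYP-D3(BJ)/def2-SVP the barrier, counted from the complex of the two partners, rises by 4.3 kcal/mol; both barriers are in electronic energy in the gas phase.

One more functional comes with three basis sets, and each raises the same three questions: what barrier, what reaction energy, what shift? The first of them gives an 8.3 kcal/mol barrier in electronic energy above the complex of the two partners at ωB97X-D/def2-SVP//B3LYP-D3(BJ)/def2-SVP in the gas phase. Beside it stands a -71.6 kcal/mol reaction energy in electronic energy between the minima at the two ends of the path at ωB97X-D/def2-SVP//B3LYP-D3(BJ)/def2-SVP in the gas phase. From B3LYP-D3(BJ)/def2-SVP to ωB97X-D/def2-SVP//B3LYP-D3(BJ)/def2-SVP the barrier, counted from the complex of the two partners, rises by 3.1 kcal/mol; both barriers are in electronic energy in the gas phase.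

The second basis set brings an 8.4 kcal/mol barrier in electronic energy above the complex of the two partners at ωB97X-D/6-311+G(d,p)//B3LYP-D3(BJ)/def2-SVP in the gas phase. With it comes a -68.2 kcal/mol reaction energy in electronic energy between the minima at the two ends of the path at ωB97X-D/6-311+G(d,p)//B3LYP-D3(BJ)/def2-SVP in the gas phase. From B3LYP-D3(BJ)/def2-SVP to ωB97X-D/6-311+G(d,p)//B3LYP-D3(BJ)/def2-SVP the barrier, counted from the complex of the two partners, rises by 3.2 kcal/mol; both barriers are in electronic energy in the gas phase.

The third brings a 9.4 kcal/mol barrier in electronic energy above the complex of the two partners at ωB97X-D/def2-TZVP//B3LYP-D3(BJ)/def2-SVP in the gas phase. Its partner is a -65.7 kcal/mol reaction energy in electronic energy between the minima at the two ends of the path at ωB97X-D/def2-TZVP//B3LYP-D3(BJ)/def2-SVP in the gas phase. From B3LYP-D3(BJ)/def2-SVP to ωB97X-D/def2-TZVP//B3LYP-D3(BJ)/def2-SVP the barrier, counted from the complex of the two partners, rises by 4.2 kcal/mol; both barriers are in electronic energy in the gas phase.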